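I start with what is drawn. The diene of the cyano member is `C/[CH:9]=[CH:3]/[CH:2]=[CH:7]/C#N`, that of the chloro member is `C/[CH:9]=[CH:3]/[CH:2]=[CH:7]/Cl`. The partner in both is `[CH2:1]=[CH:4]C#N`. A methyl group sits on C9, at one end of the diene. The varied group sits on C7, at the other end. C7 is itself a reacting atom. The alkene carries its cyano group on C4, and C1 is a plain methylene end.

Now the bonds. C9-C1 forms. C7-C4 forms. That closes a ring of six reacting atoms, and both members go through it in the exo shape. C3-C2 rises to a double bond. C9-C3, C2-C7 and C1-C4 each drop to a single bond. The product of the cyano member is `C[C@@H]1C=C[C@H](C#N)[C@@H](C#N)C1`, with two cyano groups on neighbouring ring carbons. The product of the chloro member is `C[C@@H]1C=C[C@H](Cl)[C@@H](C#N)C1`.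

What would one say from the structures alone? The forecaster reasoned that the cyano group on the alkene pulls electron density out of its double bond, so that the reaction should run best with an electron-rich diene. It thought that chlorine withdraws inductively but gives back through its lone pairs, which should leave the diene reasonably rich. The forecaster argued that chlorine would also make C7 a natural partner for C4. A cyano group on C7 was expected to drain the diene and to polarise it the wrong way for that pairing. The forecaster pictured dipole repulsion between the two adjacent cyano groups as well. It concluded that the chloro member would have the lower barrier, by a clear margin.

I need energies now, and their convention comes along: unless something else is named, an energy here is an electronic energy at ωB97M-V/def2-TZVP on geometries from B3LYP-D3(BJ)/def2-SVP in the gas phase, and a barrier is counted from the separated molecules. On which member, the blind forecast that the chloro member would have the lower barrier holds: the barrier in electronic energy above the separated molecules at ωB97M-V/def2-TZVP//B3LYP-D3(BJ)/def2-SVP in the gas phase for the chloro member, 19.2 kcal/mol, is lower than that for the cyano member, 21.1 kcal/mol. Stated as one difference, the barrier in electronic energy above the separated molecules at ωB97M-V/def2-TZVP//B3LYP-D3(BJ)/def2-SVP in the gas phase of the chloro member lies 1.9 kcal/mol below that of the cyano member. The blind forecast of 4.0 kcal/mol for the gap by which the chloro member would lie below the other, both barriers taken in electronic energy above the separated molecules at ωB97M-V/def2-TZVP//B3LYP-D3(BJ)/def2-SVP in the gas phase, came out 2.1 kcal/mol too large.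

Next I look at the two saddle points. One note on terms: bond orders are Wiberg bond orders in the IAO basis and charges are IAO charges, at B3LYP-D3(BJ)/def2-SVP. In the optimised structures the transition state is early in both members. I ask how the two new bonds and the far end of the diene compare, and the calculation finds that the two members are about the same in the share of its change in bond order that C9-C1 has made, the share of its change in bond order that C7-C4 has made, the charge on C9 and the charge on C1, all at the transition state. The changed group sits on C7. That atom is the next to ask about: the charge on C7 at the transition state of the cyano member, -0.16 e, is more negative than that at the transition state of the chloro member, -0.12 e. Its bonding partner comes after it. The cyano member shows C4 with a charge of -0.18 e at the transition state of the cyano member. The chloro member shows C4 with a charge of -0.20 e at the transition state of the chloro member.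

Where does each step end? For the products, the reaction energy in electronic energy between the separate, relaxed molecules of the two sides at ωB97M-V/def2-TZVP//B3LYP-D3(BJ)/def2-SVP in the gas phase for the chloro member, -46.5 kcal/mol, is lower than that for the cyano member, -41.2 kcal/mol.

I close with the geometry's own method, where the barrier in electronic energy above the separated molecules at B3LYP-D3(BJ)/def2-SVP in the gas phase for the chloro member, 12.7 kcal/mol, is lower than that for the cyano member, 14.8 kcal/mol.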